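How far along its path does the saddle point of this step lie, and where does that stand among steps of its own kind?

Let us begin at the reactant end of the path, before any bond has started to change. Two molecules are present there, and the whole step is drawn as `c1coc([CH2:5][OH:9])n1.C[C:6](C(F)(F)F)=[O:3]>>c1coc([CH:5]=[O:9])n1.C[C@H:6](C(F)(F)F)[OH:3]`. As drawn, from left to right, this step is an uncatalysed transfer of two hydrogens from an alcohol to a carbonyl group.

Take the alcohol, `c1coc([CH2:5][OH:9])n1`. Its ring has five atoms: three carbons, one nitrogen and one oxygen, which makes it an oxazole. The ring carbon that carries the side chain stands between the ring nitrogen and the ring oxygen. That side chain is a single carbon, C5. Besides the ring, C5 bears the hydroxyl oxygen O9, the hydrogen H5 and one further hydrogen, which is in none of the bonds that change. O9 bears the hydrogen H9.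

Now the ketone, `C[C:6](C(F)(F)F)=[O:3]`. Its carbonyl carbon C6 is double-bonded to O3, and it bears a methyl group and a trifluoromethyl group. So the two carbons that react differ in their neighbours: C5 has the oxazole ring next to it, while C6 has a methyl carbon on one side and a carbon with three fluorines on the other.

Next, follow the two hydrogens. H5 goes from carbon to carbon: H5-C5 breaks and H5-C6 forms. H9 goes from oxygen to oxygen: O9-H9 breaks and H9-O3 forms. So two bonds form and two break, all in the same step. Between the heavy atoms, C5-O9 rises to a double bond and C6-O3 drops to a single bond.

At the other end of the path stand two new molecules. The aldehyde `[O:9]=[CH:5]c1ncco1` has C5 as its carbonyl carbon, still on the same ring carbon of the oxazole and still bearing its remaining hydrogen. The alcohol `C[C@@H:6]([OH:3])C(F)(F)F` has C6 bearing the former H5, the hydroxyl oxygen O3, the methyl group and the trifluoromethyl group. These are four different groups, so C6 is a stereocentre, and it is drawn with one configuration.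

At B3LYP-D3(BJ)/def2-SVP in the gas phase: electronic energies, counted from the complex of the two partners; a bond's progress is the share made of its change in Wiberg bond order between the path's two ends. 33.6 kcal/mol up to the saddle point, -0.7 kcal/mol from end to end of the path. The saddle point has H5-C6 at 1.34 Å (bond order 0.45), H9-O3 at 1.24 Å (bond order 0.39), H5-C5 at 1.36 Å (bond order 0.45) and O9-H9 at 1.15 Å (bond order 0.48). There the four forming and breaking bonds have come 47% of their way on the mean; in its class, 125 steps computed alike, the median is 51% and eight of ten lie between 48% and 53%: this step lies at the lower edge of that span, within a point of its end. Up to a reaction energy of +6.0 kcal/mol, their median, these steps make up the less uphill half, with saddle points at a median of 50%; the other half at 52%: in this class the bonds have come less far at the saddle points of the less uphill steps; this step is of the less uphill half. Beside two other classes computed alike, from the most downhill on, each with its median reaction energy and the median of how far the bonds have come at its saddle points: a 1,3-dipolar cycloaddition of a nitrile imine to an alkyne, 156 steps: -108.0 kcal/mol, 15%; a loss of carbon dioxide from a beta-lactone ([2+2] cycloreversion to an alkene), 170 steps: -14.9 kcal/mol, 59%; this step's class, 125 steps: +6.0 kcal/mol, 51%. In this step's class the bonds have come within 3 points of the class's median in eight of ten or more of the steps: so much to allow for on a next step of the class; less far the less uphill that next step is.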